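I start at the reactant end of the path, with both partners on the page: `O=C(C(F)(F)F)/[CH:1]=[S+:6]/[O-:4].CS[CH:8]=[CH2:3]>>CS[C@H:8]1[C@H:1](C(=O)C(F)(F)F)[S:6][O:4][CH2:3]1`. As drawn, from left to right, this step is a 1,3-dipolar cycloaddition of a sulfine (a thiocarbonyl oxide) to an alkene. This sulfine has two forms, and this step starts from the one with the larger group on carbon across from the oxygen; its barrier and reaction energy count from that form alone.

I read the sulfine. C1 carries one hydrogen and a carbonyl group that bears the trifluoromethyl group. C1 is double-bonded to S6. S6 carries the formal positive charge, and O4, bonded to S6, carries the formal negative charge. Now the alkene. C8 bears the methylthio group, and C3 is the methylene end. C8 and C3 are joined by the double bond.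

I read the drawn ring next. It has five atoms: C1, S6, O4, C3 and C8. Two bonds form, C1-C8 and O4-C3. C1-S6 drops to a single bond. C8-C3 drops to a single bond. The methylthio group stays on C8. The carbonyl group stays on C1. O4 stands between S6 and C3 in the ring. C1 and C8 are stereocentres in the drawn ring. The ring as drawn carries no formal charges. That settles the drawing, and I commit to these atoms for the rest of the walk.

Now I need a scale. Unless something else is named, an energy here is an electronic energy at B3LYP-D3(BJ)/def2-SVP in the gas phase and a barrier is counted from the complex of the two partners. The charges are IAO charges and the bond orders are of Wiberg's kind, in the IAO basis. The path has a single stage.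

Where does the transition state lie? The transition state is reached at 40% of the stretch of the path in which the bonds change. I take its height from the calculation: an 18.1 kcal/mol barrier in electronic energy above the complex of the two partners at B3LYP-D3(BJ)/def2-SVP in the gas phase, with a 27.8 kcal/mol barrier in electronic energy above the complex of the two partners at ωB97M-V/def2-TZVP//B3LYP-D3(BJ)/def2-SVP in the gas phase beside it. This transition state is exo.

How far have the two forming bonds come there? The two forming bonds have made 36% of their change in bond order at the transition state, on average: by that measure (under 40% early, over 60% late) it is early; where it lies on the way, in per cent of the stretch, is another measure.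

Do the two new bonds change together or one after the other? Along the path O4-C3 changes before C1-C8.

Where does each of them reach the midpoint of its change? O4-C3 is half changed at 41% of the stretch of the path in which the bonds change, and C1-C8 is half changed at 64% of that stretch.

I keep walking, with my eyes on C1-C8 and O4-C3: at 49% of the stretch of the path in which the bonds change, the electronic energy at B3LYP-D3(BJ)/def2-SVP in the gas phase is 16.5 kcal/mol above the complex of the two partners, with C1-C8 at 2.46 Å (bond order 0.33), O4-C3 at 1.78 Å (0.64).

Then I check the same two bonds again, C1-C8 and O4-C3: at 99% of that stretch the energy is -17.5 kcal/mol, with C1-C8 at 1.79 Å (bond order 0.86), O4-C3 at 1.42 Å (0.97).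

The path goes on beyond the point at 99% of that stretch: the energy there is still 10.6 kcal/mol above the minimum at the product end of the path. The calculation gives a -28.1 kcal/mol reaction energy in electronic energy between the minima at the two ends of the path at B3LYP-D3(BJ)/def2-SVP in the gas phase.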